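What does a reader need to know before trusting any number on this step? Only the structures, to begin with. The forecaster thought at once of a ring-shaped fragmentation in which a hydroxyl hydrogen would travel to the vinyl carbon while the chain between them splits. The molecule is `C=[CH:7]/[N:2]=[C:9](/C)[CH:8](C)[OH:6]`, and the whole change reads `C=[CH:7]/[N:2]=[C:9](/C)[CH:8](C)[OH:6]>>C[CH:8]=[O:6].C[C:9]#[N:2].C=[CH2:7]`. From the drawing alone: O6-H6 breaks, C7-H6 forms, C7-N2 breaks and C8-C9 breaks. The carbon-oxygen bond C8-O6 rises to a double bond, and the carbon-nitrogen bond C9-N2 rises to a triple bond. The fragments are `C[CH:8]=[O:6]`, `C[C:9]#[N:2]` and `C=[CH2:7]`. The reacting atoms H6, O6, C8, C9, N2 and C7 close a ring of six at the saddle point.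

How high would the climb be? The forecaster reasoned that three sigma bonds would have to be loosened at once and that the alcohol hydrogen should not be especially acidic. It reasoned that the nitrogen in the ring would make the hydrogen transfer somewhat harder, but it thought that the gain from the new nitrile would compensate. The methyl groups were expected to help the developing fragments mildly. Where would the hydrogen stand? The forecaster pictured it roughly midway between oxygen and carbon, so that the new bond to C7 should still be stretched. The carbon-carbon bond was expected to be elongated beyond a normal single bond yet not cleaved. The forecaster concluded that the saddle point should lie near the middle of the path, because it thought the reaction would release some energy without releasing very much.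

Now to the calculation, geometry before energy. What has to be known about the hydrogen is its distance from both partners. At the start the optimised structure has O6-H6 at 0.97 Å at the reactant end of the path. The saddle point shows O6-H6 at 1.46 Å at the transition state and C7-H6 at 1.17 Å. On that carbon-hydrogen distance, the forecast of 1.35 Å for C7-H6 was 0.18 Å too long. For scale, the finished ethylene has C7-H6 at 1.09 Å at the product end of the path.

What of the heavy atoms? The carbon-carbon bond starts with C8-C9 at 1.54 Å at the reactant end of the path, and the computed saddle point holds C8-C9 at 1.89 Å at the transition state. The forecast of 2.02 Å for C8-C9 was 0.13 Å too long, which counts as a hit. The other heavy-atom bond of the ring goes from C7-N2 at 1.38 Å at the reactant end of the path to C7-N2 at 1.98 Å at the transition state.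

Lengths alone do not tell how much bonding remains, and a second measure is needed. A word on definitions: bond orders are Wiberg bond orders in the IAO basis and charges are IAO charges, at B3LYP-D3(BJ)/def2-SVP. By that measure the hydrogen is found in C7-H6 with a bond order of 0.68 at the transition state and O6-H6 with a bond order of 0.22. For the skeleton, the bond order of C8-C9 at the transition state, 0.51, is larger than that of C7-N2, 0.42. Translated into progress, C7-H6 stands at 70% of its change in bond order at the transition state, and C8-C9 stands at 47% of its change in bond order. Over the whole set, the four forming and breaking bonds have made 63% of their change in bond order on average. On the place of the saddle point along the path, the blind forecast that the transition state would be central does not hold: the transition state is late.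

Is this truly one saddle point on one path? The vibrational analysis returns a single imaginary frequency of 721i cm-1, and of the stretching of the four forming and breaking bonds in the imaginary mode, O6-H6 makes up 45%. Furthermore, along the path the bonds change in one stage.

What remains is the energy, and a convention has to be fixed before any value means anything: barriers are counted from the minimum at the reactant end of the path; unless something else is named they are given in electronic energy, in the gas phase, at ωB97M-V/def2-TZVP//B3LYP-D3(BJ)/def2-SVP. The two ends of the path are separated by a 7.6 kcal/mol reaction energy in electronic energy between the minima at the two ends of the path at ωB97M-V/def2-TZVP//B3LYP-D3(BJ)/def2-SVP in the gas phase. At this level the step is uphill between those minima, so the forecaster's guess that it would release some energy does not hold. The climb to the six-membered saddle point comes out as a barrier of 86.9 kcal/mol in electronic energy above the minimum at the reactant end of the path at ωB97M-V/def2-TZVP//B3LYP-D3(BJ)/def2-SVP in the gas phase. Set against this, the blind forecast of 38.0 kcal/mol for the barrier in electronic energy above the minimum at the reactant end of the path at ωB97M-V/def2-TZVP//B3LYP-D3(BJ)/def2-SVP in the gas phase was 48.9 kcal/mol too low.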